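The reactant `NC(=O)[C:3]12N[N:1]1[C:7](N)=[CH:4]2` is a fused bicycle. C3 is a quaternary carbon that bears the primary amide group and is shared by a three-membered ring and a four-membered ring. The small ring is made of C3, N1 and a nitrogen that carries a hydrogen. The four-membered ring is made of C3, C4, C7 and N1, and C7 carries an amino group. The bond common to both rings is C3-N1, and in this step C3-N1 breaks. What remains is the five-membered ring of `NC(=O)[c:3]1[nH][n:1][c:7](N)[cH:4]1`, in which the two nitrogens are still neighbours, the amide still stands on C3 and the amino group still stands on C7.

From these structures the forecaster reasoned that cleaving the shared bond would open both small rings at once. It reasoned that the step should therefore be strongly driven toward the product. The forecaster argued that the amino group on C7 could push electron density through C7 and C4 toward C3, while the amide group on C3 could take it up. The neighbouring nitrogen with its hydrogen was thought to steady either end of the stretching bond. The forecaster concluded that the barrier should be low. It also expected an early transition state, reached while the bond was still only partly stretched. With a single bond to break and a ring that would relax continuously, the forecaster pictured a path in one stage.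

The conventions come before the numbers: the level is B3LYP-D3(BJ)/def2-SVP in the gas phase and the energies are given in electronic energy, unless something else is named; a barrier is counted from the minimum at the reactant end of the path. For the bonding, charges are IAO charges and bond orders are Wiberg bond orders in the IAO basis.

The quantity to follow along the path is the shared bond of the two rings. Near the reactant end, at 6% of the stretch of the path in which the bonds change the electronic energy at B3LYP-D3(BJ)/def2-SVP in the gas phase is 5.9 kcal/mol above the minimum at the reactant end of the path, with C3-N1 at 1.58 Å (bond order 0.85). The same bond is then inspected close to the product end of the stretch, where at 93% of that stretch the energy is 16.9 kcal/mol, with C3-N1 at 1.95 Å (bond order 0.25).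

Where between these points does the saddle point stand? In the calculation, the transition state lies at 76% of the stretch of the path in which the bonds change. On its position: the blind forecast that the transition state would be early does not hold: judged by how far the bond changes have come, the transition state is central. The forecast that the path would run in one stage holds: along the path the bonds change in one stage.

How high is the top of the path? The optimised saddle point corresponds to a barrier in electronic energy above the minimum at the reactant end of the path at B3LYP-D3(BJ)/def2-SVP in the gas phase that comes to 19.6 kcal/mol. A single-point refinement on the same geometries yields a barrier in electronic energy above the minimum at the reactant end of the path at ωB97M-V/def2-TZVP//B3LYP-D3(BJ)/def2-SVP in the gas phase that comes to 22.7 kcal/mol. As to the height, the blind forecast of 12.0 kcal/mol for the barrier in electronic energy above the minimum at the reactant end of the path at B3LYP-D3(BJ)/def2-SVP in the gas phase lies 7.6 kcal/mol under the calculated value.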